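`O=[N+]([O-])c1cccc([C@H:4]2[CH:9]=[CH:6][CH2:2][S@@:5](=O)[O:1]2)c1>>O=[N+]([O-])c1cccc(/[CH:4]=[CH:9]/[CH:6]=[CH2:2])c1.O=[S:5]=[O:1]`

`C[Si](C)(C)C[C@@H:4]1[CH:9]=[CH:6][CH2:2][S@:5](=O)[O:1]1>>C[Si](C)(C)C/[CH:4]=[CH:9]/[CH:6]=[CH2:2].O=[S:5]=[O:1]`

The two reactions drawn here belong to one class: read from left to right, each is a retro-hetero-Diels-Alder loss of sulfur dioxide from a sultine to a diene.

The single change between the two structures is the group on C4. The 3-nitrophenyl member carries a benzene ring there, joined through one ring carbon, with a nitro group at the meta position of that ring. The (trimethylsilyl)methyl member carries a methylene carbon there, and that carbon holds a silicon atom with three methyl groups.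

Each starting molecule is a six-membered ring of O1, C4, C9, C6, C2 and S5. S5 holds a second oxygen outside the ring, C9 and C6 share the double bond of the ring, C2 is a methylene carbon between C6 and S5, and C4 stands between O1 and C9.

In both reactions C2-S5 breaks and C4-O1 breaks, and the ring comes apart into two molecules. No bond forms between atoms that were unbonded. C6-C9 drops to a single bond. C2-C6 rises to a double bond, C9-C4 rises to a double bond, and O1-S5 rises to a double bond.

The changed group stands directly on C4, one of the atoms whose bond breaks. The products are sulfur dioxide, made up of S5, O1 and the second oxygen, and a diene running through C2, C6, C9 and C4, with the changed group on its end carbon C4 and the C9-C4 double bond drawn trans.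

Both levels use one set of geometries, optimised at B3LYP-D3(BJ)/def2-SVP; both members' barriers are counted from the reactant at its lowest located minimum; all barriers here are electronic energies in the gas phase; gaps of 1.0 kcal/mol or less are left uncalled.

For the 3-nitrophenyl member the barrier at B3LYP-D3(BJ)/def2-SVP is 17.2 kcal/mol, for the (trimethylsilyl)methyl member it is 15.5 kcal/mol: the (trimethylsilyl)methyl member has the lower barrier, by 1.7 kcal/mol.

The barriers at ωB97M-V/def2-TZVP are 20.7 kcal/mol for the 3-nitrophenyl member and 19.6 kcal/mol for the (trimethylsilyl)methyl member, a gap of 1.1 kcal/mol with the (trimethylsilyl)methyl member as the lower.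

The change from B3LYP-D3(BJ)/def2-SVP to ωB97M-V/def2-TZVP moves the 3-nitrophenyl member's barrier by +3.5 kcal/mol and the (trimethylsilyl)methyl member's by +4.1 kcal/mol; the gap, the (trimethylsilyl)methyl member's barrier less the 3-nitrophenyl member's, goes from -1.7 kcal/mol to -1.1 kcal/mol: a move of 0.6 kcal/mol.

With 240 pairs of 221 reactions of this class counted, the sizes of the moves have these medians: 5.6 kcal/mol for a barrier, 0.4 kcal/mol for a gap; for eight of ten gaps the move is 1.2 kcal/mol or less; where the gap is called at B3LYP-D3(BJ)/def2-SVP, in 117 pairs, the order holds at ωB97M-V/def2-TZVP in 87, turns in 1 and is too close to call in 29; this pair is among those counted.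

Should a further pair of this class come up, the gap at B3LYP-D3(BJ)/def2-SVP stands for the gap at ωB97M-V/def2-TZVP, give or take 1.2 kcal/mol in eight cases of ten; a single barrier is another matter: its median move, 5.6 kcal/mol, is at least twice the gap's, 0.4 kcal/mol; how true either level is lies outside these numbers.

The gap of this pair moves by 0.6 kcal/mol, which lies within the 1.2 kcal/mol that covers eight cases of ten; the (trimethylsilyl)methyl member has the lower barrier at B3LYP-D3(BJ)/def2-SVP and at ωB97M-V/def2-TZVP alike: the order holds.

How often such an estimate holds was counted on some computed cases of the class; for further cases it may hold less often.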